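How high is the barrier for `[BH3-:1][NH3+:7].FC(F)[C:3](c1ccncc1)=[O:8]>>[BH2:1][NH2:7].FC(F)[C@@H:3](c1ccncc1)[OH:8]`, and what does its transition state look like?

Let us take this slowly, from the structures. The forecaster reasoned that the groups on the carbonyl would decide how hard this step is. Before we follow that thought, look at what is drawn. The step drawn here, read from left to right, is a transfer of two hydrogens from an amine borane to a carbonyl group. Partner A is `[BH3-:1][NH3+:7]`, which bears B1, H7, H1 and N7, and partner B is `[O:8]=[C:3](c1ccncc1)C(F)F`, which bears C3 and O8. On the left, B1 and N7 are bonded, each with three hydrogens, and they carry a formal negative and a formal positive charge. H7 is one of the hydrogens on N7, and H1 is one of those on B1. C3 is the carbonyl carbon, double-bonded to O8. It also carries the difluoromethyl group and a pyridine ring, joined at the ring carbon opposite the ring nitrogen. Reading across the arrow, H1-C3 and H7-O8 form, H7-N7 and B1-H1 break, and C3-O8 drops to a single bond. The right side shows an alcohol, and a boron-nitrogen fragment with two hydrogens on each atom.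

Now back to the forecaster. The forecaster argued that the difluoromethyl group and the pyridyl ring would withdraw electron density from C3. The hydride half of the transfer should be eased as a result. The forecaster expected the boron-hydrogen bond to be considerably stretched at the transition state. It reasoned that the oxygen would pull the proton only after negative charge had built on it, so the nitrogen-hydrogen bond should be only modestly lengthened. The forecaster reasoned that an activated carbonyl and a strongly downhill step should place the transition state toward the reactant side. The forecaster judged that the barrier would sit a bit below what an unactivated dialkyl ketone would need.

With that in mind, let us go through the calculation one bond at a time. Start on the nitrogen side, where the optimised structure has H7-N7 at 1.03 Å at the reactant end of the path and H7-N7 at 1.11 Å at the transition state. The forecast of 1.10 Å for H7-N7 came out 0.01 Å too short, which counts as a hit. On the boron side we meet B1-H1 at 1.23 Å at the reactant end of the path and B1-H1 at 1.36 Å at the transition state. The forecast of 1.40 Å for B1-H1 came out 0.04 Å too long, which counts as a hit. The hydrogen heading for oxygen shows H7-O8 at 1.45 Å and H7-O8 at 0.97 Å at the product end of the path. The hydrogen heading for carbon shows H1-C3 at 1.42 Å at the transition state and H1-C3 at 1.11 Å at the product end of the path.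

Lengths are one measure, and bond orders are another. Bond orders are Wiberg bond orders in the IAO basis and charges are IAO charges, at B3LYP-D3(BJ)/def2-SVP. Among the bonds that break, the bond order of H7-N7 at the transition state, 0.66, is larger than that of B1-H1, 0.53. Among the bonds that form, the bond order of H7-O8 at the transition state, 0.23, is smaller than that of H1-C3, 0.38. The carbonyl group shows a bond order of 1.40 for C3-O8 at the transition state, and the boron-nitrogen link shows a bond order of 0.89 for B1-N7. Now compare each bond with where it has to end up. B1-H1 has covered 44% of the way to its product bond order, and H7-N7 has covered 24% of the way to its product bond order. On the receiving side, H1-C3 has covered 41% of the way to its product bond order, and H7-O8 has covered 25% of the way to its product bond order. The four forming and breaking bonds have made 34% of their change in bond order on average. The path runs in one stage. The blind forecast that the transition state would be early holds: this is an early transition state.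

That leaves the energy, the part you asked about first. The level is ωB97M-V/def2-TZVP//B3LYP-D3(BJ)/def2-SVP in the gas phase and the energies are given in electronic energy, unless something else is named; a barrier is counted from the separated molecules. Bringing each partner into its transition state shape has a price: the electronic distortion energy of partner A at B3LYP-D3(BJ)/def2-SVP in the gas phase, 15.5 kcal/mol, and that of partner B, 15.6 kcal/mol, are about the same. Opposite that price stands an electronic interaction energy of -35.5 kcal/mol between the two distorted partners at the transition state at B3LYP-D3(BJ)/def2-SVP in the gas phase. Across the whole step, the calculation gives a -27.4 kcal/mol reaction energy in electronic energy between the separate, relaxed molecules of the two sides at ωB97M-V/def2-TZVP//B3LYP-D3(BJ)/def2-SVP in the gas phase. For the climb there are two figures, and the opening one is a barrier of 8.2 kcal/mol in electronic energy above the complex of the two partners at ωB97M-V/def2-TZVP//B3LYP-D3(BJ)/def2-SVP in the gas phase. The figure that answers your question is a barrier of 1.8 kcal/mol in electronic energy above the separated molecules at ωB97M-V/def2-TZVP//B3LYP-D3(BJ)/def2-SVP in the gas phase. The blind forecast of 21.0 kcal/mol for the barrier in electronic energy above the separated molecules at ωB97M-V/def2-TZVP//B3LYP-D3(BJ)/def2-SVP in the gas phase came out 19.2 kcal/mol too high.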